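The forecaster could see the drawn structures, the list of bonds that change, and the level and medium of the calculation; it could see no energy, no length and no bond order. The reactant is `[H]/N=[C:7](\[C:3](C)=[N:1]/[H])[CH2:5]C`, and the product side holds three molecules: `C[CH:5]=[C:7]=N`, `C[C:3]#[N:1]` and `[H][H]`. In the reactant H5 sits on C5, C5 is bonded to C7, C7 to C3, C3 is doubly bonded to N1, and N1 carries H1. These six atoms make up the ring of the transition state. Between the reactant and the products C5-H5 breaks, C7-C3 breaks, N1-H1 breaks and H1-H5 forms. In the drawn structures C5-C7 rises to a double bond, and the double bond between C3 and N1 is a triple bond in the product.

The forecaster reasoned that a ring-shaped fragmentation giving off dihydrogen should be costly, because two hydrogen atoms would have to be brought close while a strong carbon-carbon single bond gives up. It thought that the two methyl groups would help only slightly. The forecaster argued that the nitrile and the cumulated product should both be stable enough to pull the barrier down. With no further driving force in view, the barrier was expected to be that of a thermal fragmentation of this kind. For the geometry, the forecaster pictured the hydrogen on C5 as somewhat advanced in its departure, so that the bond to carbon should be stretched. It reasoned that the carbon-carbon bond would be the heaviest motion and should be elongated to a distance of its own. The forecaster judged that all the changes would be equally incomplete, and it concluded that neither side should set the character of the transition state.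

The geometry of the saddle point comes next. The calculation gives 0.87 Å for H1-H5 and 1.59 Å for C5-H5 and 2.33 Å for C7-C3 and 1.49 Å for N1-H1 at the transition state. A word on terms is needed here: by bond order is meant the Wiberg bond order in the IAO basis, by charge the IAO charge, at B3LYP-D3(BJ)/def2-SVP on the data set's geometries. On how far the bonds have changed: C7-C3 has made 71% of its change in bond order at the transition state, and C5-H5 has made 68% of its change in bond order. For the two bonds to H1 the calculation gives this share: N1-H1 has made 67% of its change in bond order, and H1-H5 has made 57% of its change in bond order. Over the whole ring, the four forming and breaking bonds have made 66% of their change in bond order on average. The two bonds that gain order show a bond order of 1.46 for C5-C7 and a bond order of 2.51 for C3-N1.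

The energies follow one convention: what follows is electronic energy at B3LYP-D3/TZVP in the gas phase wherever nothing else is named, with each barrier counted from the reactant as the data set optimised it on its own. Bond orders and charges are ours, at B3LYP-D3(BJ)/def2-SVP on the geometries of the RGD1 data set; the energies are that set's own, at B3LYP-D3/TZVP; the set assigned the saddle point to this reaction with a trained classifier, and it reports no path followed from it at a DFT level. For the fragmentation the calculation gives a barrier in electronic energy at B3LYP-D3/TZVP in the gas phase (above the reactant as the data set optimised it on its own) that comes to 92.4 kcal/mol. Between the two sides it gives a 44.4 kcal/mol reaction energy in electronic energy at B3LYP-D3/TZVP in the gas phase (between the molecules of the two sides, each as the data set optimised it on its own). For the back reaction it gives a reverse barrier of 48.0 kcal/mol in electronic energy at B3LYP-D3/TZVP in the gas phase (above the separate products, each as the data set optimised it on its own).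

On the barrier: the blind forecast of 62.0 kcal/mol for the barrier in electronic energy at B3LYP-D3/TZVP in the gas phase (above the reactant as the data set optimised it on its own) was 30.4 kcal/mol too low. On the bond from C5 to its hydrogen: the blind forecast of 1.40 Å for C5-H5 at the transition state was 0.19 Å too short. On the carbon-carbon bond: the forecast of 2.10 Å for C7-C3 was 0.23 Å too short. On the character of the saddle point: the blind forecast that the transition state would be central does not hold: the saddle point is late.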